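`[Au+:1]<-1(<-[P:8](C)(C)C)<-[C:6](C[NH:7][C:5](=[O:2])c2ccccc2SC/C(c2c(sc(Cl)c2)Cl)=N\[OH:4])#[CH:3]1`

Start with the groups next to the gold atom Au1 in this step: `[Au+:1]<-1(<-[P:8](C)(C)C)<-[C:6](C[NH:7][C:5](=[O:2])c2ccccc2SC/C(c2c(sc(Cl)c2)Cl)=N\[OH:4])#[CH:3]1>>[Au:1](/[CH:3]=[C:6]1\C[NH+:7]=[C:5](c2ccccc2SC/C(c2cc(Cl)sc2Cl)=N\[OH:4])[O:2]1)<-[P:8](C)(C)C`. At the start Au1 holds trimethylphosphine. The other neighbour is the alkyne C3-C6, where C3 is the terminal carbon and C6 bears a methylene leading to the amide nitrogen with its H7. The amide carbon C5 holds O2 and an aryl ring, and a sulfur on that ring leads through a methylene to an oxime, which carries a dichlorothiophene on carbon and the hydroxyl oxygen O4 on nitrogen. An arrow shows a ligand atom that lends electrons to the metal, and arrows from neighbouring carbons stand for one side-on hold. What happens here is the closure of a five-membered ring by an amide oxygen on a gold-bound alkyne. As the drawing has it, C6-O2 forms while Au1-C6 breaks. The origin of both geometries and energies is OrbMol v2, which is a neural network potential. The system holds a single positive charge overall, and no counterion was included.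

The forecaster was given the structures, the type of step, the method and a remark on the start, but no number. The forecaster read trimethylphosphine as a strong, compact donor, which left the cationic gold only moderately electrophilic yet still able to activate the bound alkyne well. It took the metal to slip toward the terminal C3 as O2 approached, leaving C6 the more electron-poor carbon and letting the ring form outside the alkyne, with attack anti to gold along a short tether. It judged the benzamide oxygen a good nucleophile, fed by the aryl ring and the nitrogen lone pair, and treated the thioether and the oxime arm as spectators that might fold around the starting cation and add a little to the barrier. That pointed it to a modest climb. For the end point it weighed a strong gold-vinyl sigma bond, a charge spread over a protonated oxazoline conjugated with the aryl ring, and a pi bond traded for a sigma bond, against some ring strain and the lost amide resonance. From that exothermic balance it placed the saddle point early to middle, with C6-O2 still long and Au1-C6 stretched by slippage.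

OrbMol v2 aims to copy ωB97M-V/def2-TZVPD, and a small network trained at that level on like steps corrected the electronic energies. The energies come first. The scale is gas-phase electronic energy, from the starting minimum, unless said otherwise. The path opens with a climb of 5.9 kcal/mol in electronic energy to the saddle point. The path was traced from a single initial conformer. For the barrier in electronic energy the forecast was 9.0 kcal/mol, 3.1 kcal/mol too high. The second minimum sits 10.5 kcal/mol below the first in electronic energy. The guess for end minus start in electronic energy, -17.0 kcal/mol, proved 6.5 kcal/mol too low. The profile also holds a return barrier of 16.4 kcal/mol in electronic energy. Alongside stands a barrier that comes to 5.7 kcal/mol in free energy (298 K, one atmosphere, low modes after Grimme), and the free energy of the step at 298 K comes to -8.7 kcal/mol. The thermal terms were taken from the uncorrected potential.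

Now the geometry, starting with the bond that forms. C6-O2 runs from 2.15 Å at the saddle to 1.47 Å in the second minimum. The guess for C6-O2 at the transition state, 2.13 Å, ended up 0.02 Å too short. In the first minimum Au1-C6 is 2.31 Å, at the transition state 2.69 Å, in the second minimum 3.00 Å. The guess of 2.58 Å for Au1-C6 in the transition structure came out 0.11 Å too short. Au1-C3 goes from 2.24 Å in the first minimum to 2.12 Å in the transition state and to 2.06 Å in the second minimum. At the transition state C3-C6 measures 1.24 Å; it is 1.22 Å in the first minimum and 1.31 Å in the second minimum. O2-C5 passes from 1.21 Å in the first minimum to 1.23 Å at the saddle point and to 1.29 Å in the second minimum. The angle Au1-C3-C6 moves from 78° in the first minimum to 103° in the transition state and to 124° in the second minimum. The angle P8-Au1-C3 runs from 174° at the transition state to 179° in the second minimum. The oxime arm comes last. The contact H7···O4 is 2.1 Å in the first minimum, 2.9 Å at the saddle point and 3.1 Å in the second minimum.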